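`N[CH:1](O)[O:2][CH:7]=O`

Which bonds have to be made and broken? Read them off the named atoms C1, O2, H1 and C7 in `N[CH:1](O)[O:2][CH:7]=O>>N[C:1](O)=[O:2].O=[CH2:7]`. The bonds that change in this step: a carbon-hydrogen bond forms, a carbon-hydrogen bond breaks, a carbon-oxygen bond breaks and a carbon-oxygen single bond becomes a double bond; the members of its class, steps that start from one molecule, drawn from two public data sets and recomputed here, share this pattern. Of a structure only the changing bonds, and which of them have an atom in common, decide on membership; 9 non-hydrogen atoms is the largest member's size.

What is the reactant, then? It is a single molecule, a formate ester. Its carbon C1 bears an amino group, a hydroxyl group, the hydrogen H1 and the oxygen O2. You can see O2 linking C1 to C7, and C7 is the formyl carbon: it carries a hydrogen of its own and a doubly bonded oxygen. Which change goes with which pair of labels? C7-H1 forms, C1-H1 breaks, C7-O2 breaks, and C1-O2 rises to a double bond. How many molecules do you get from the one you started with? Two. Which atom bears H1 in the products? C7, which now has two hydrogens and its doubly bonded oxygen: that product is formaldehyde. And what does C1 bear now? It has the amino group, the hydroxyl group and O2 as a doubly bonded oxygen: that product is carbamic acid. What do the reacting atoms form at the saddle point? There, C1, H1, C7 and O2 form a ring of four atoms.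

In this class one molecule passes through the saddle point; level, geometries and harmonic frequencies: B3LYP-D3(BJ)/def2-SVP, gas phase; both barriers count from the minimum at the reactant end of the path. The zero-point energy is the vibrational energy left at absolute zero; the saddle point's share less the starting point's is added to the electronic barrier. This step's barrier goes from 54.6 kcal/mol in electronic energy to 50.9 kcal/mol with zero-point energy: by -3.7 kcal/mol. Over 63 counted steps of the class: a median correction of -4.3 kcal/mol, -5.5 kcal/mol to -3.4 kcal/mol for four in five; this step's correction lies inside that range. The rule to carry over: electronic barrier less 4.3 kcal/mol gives the barrier with zero-point energy, within 1.2 kcal/mol for at least four in five counted steps. Checked on this step itself: 50.3 kcal/mol from the rule, 50.9 kcal/mol from the calculation, a distance of 0.6 kcal/mol, inside the margin.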